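`C=C[N:7]=[N+:2]=[N-:6].CC(C)[C:8]1=[CH:4]CCC1`

Two bonds have to be made on this board, N7-C4 and N6-C8, and no atom leaves. On the way C4-C8 drops to a single bond, and N7-N2 drops to a single bond as well. We write the reaction out as drawn: `C=C[N:7]=[N+:2]=[N-:6].CC(C)[C:8]1=[CH:4]CCC1>>C=C[N:7]1[N:2]=[N:6][C@:8]2(C(C)C)CCC[C@H:4]12`. As drawn, from left to right, this step is a 1,3-dipolar cycloaddition of an azide to an alkene.

Let us read the partners slowly. The azide `C=C[N:7]=[N+:2]=[N-:6]` is a chain of three nitrogens, N7, N2 and N6, with a formal positive charge on N2 and a formal negative charge on N6. A vinyl group is bonded to N7, and the drawing keeps it there on both sides. The alkene `CC(C)[C:8]1=[CH:4]CCC1` is a ring of five carbons with one double bond in it. C8 is one end of that double bond and carries the isopropyl group. C4 is the other end and carries one hydrogen. In the product `C=C[N:7]1[N:2]=[N:6][C@:8]2(C(C)C)CCC[C@H:4]12` N7 is bonded to C4 and N6 to C8. The three nitrogens and these two carbons now stand in one new ring, fused to the carbon ring along C4-C8. The formal charges on N2 and N6 are gone from the drawing.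

We fix our terms at this point, with heights and bond orders coming next. Unless something else is named, an energy here is an electronic energy at B3LYP-D3(BJ)/def2-SVP in the gas phase and a barrier is counted from the complex of the two partners. By bond order is meant the Wiberg bond order in the IAO basis, by charge the IAO charge.

Where on the path does the transition state lie? The transition state lies at 39% of the stretch of the path in which the bonds change. How high does it stand? The calculation finds a barrier that comes to 18.2 kcal/mol above the complex of the two partners, in electronic energy at B3LYP-D3(BJ)/def2-SVP in the gas phase. Next to it on the board we write a barrier that comes to 23.4 kcal/mol above the complex of the two partners, in electronic energy at ωB97M-V/def2-TZVP//B3LYP-D3(BJ)/def2-SVP in the gas phase. How far have the bond changes come at the transition state? Judged by how far the bond changes have come at the transition state, 31% on average (under 40% early, over 60% late), the transition state is early; the per cent of the stretch says where it lies on the way, which is another measure. The path has a single stage.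

The atoms to watch now are N7 and C4, and N6 and C8. The point at 49% of the stretch of the path in which the bonds change has an electronic energy at B3LYP-D3(BJ)/def2-SVP in the gas phase of 17.4 kcal/mol above the complex of the two partners, with 2.12 Å for N7-C4 (bond order 0.39), 2.08 Å for N6-C8 (0.44). Then we return to N7-C4 and N6-C8. The point at 97% of that stretch has an energy of -15.0 kcal/mol, with 1.61 Å for N7-C4 (bond order 0.88), 1.58 Å for N6-C8 (0.91).

At 97% of that stretch the path is not yet at its end: the energy there lies 11.4 kcal/mol above the minimum at the product end of the path. The whole step comes out with a reaction energy of -26.4 kcal/mol between the minima at the two ends of the path, in electronic energy at B3LYP-D3(BJ)/def2-SVP in the gas phase.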